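Look at what sits on each ring atom of the reactant in this reaction: `C[Si](C)(C)C[C@@H:4]1[CH2:5][N:8](C)[C:1]1=O>>C[N:8]=[C:1]=O.C[Si](C)(C)C[CH:4]=[CH2:5]`. The step drawn here, read from left to right, is a [2+2] cycloreversion of a beta-lactam to an alkene and an isocyanate.

What do you see on the left? There is one molecule, `C[N:8]1[CH2:5][C@@H:4](C[Si](C)(C)C)[C:1]1=O`, built on a four-membered ring of C1, C4, C5 and N8. C1 is the carbonyl carbon, and its oxygen stands outside the ring. N8 is the ring nitrogen; it carries a methyl group and no hydrogen. C5 is a plain methylene carbon, bonded to N8 and to C4. C4 carries one hydrogen and a side chain: a methylene group joined to a silicon atom that bears three methyl groups. The silicon thus stands one carbon away from the ring, and C4 is the one stereocentre as drawn.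

Which bonds have to change? Two ring bonds break, C4-C1 and C5-N8. These two bonds share no atom, so the ring comes apart into two pairs of atoms: C4 with C5, and N8 with C1.

What stands on the right? There are two molecules, `[CH2:5]=[CH:4]C[Si](C)(C)C` and `C[N:8]=[C:1]=O`. In the alkene, C4-C5 rises to a double bond. C5 is now a terminal methylene carbon, and C4 bears one hydrogen and the silicon side chain, with its stereocentre gone. In the isocyanate, N8-C1 rises to a double bond. C1 now bears two double bonds, one to N8 and one to its oxygen, and N8 keeps its methyl group.

Counted from the reactant at its lowest located minimum; in this class one molecule passes through the saddle point; all at B3LYP-D3(BJ)/def2-SVP in the gas phase, the geometries and harmonic frequencies too. Zero-point energy is what a molecule's vibrations keep at absolute zero; a barrier takes in its change from starting point to saddle point. In electronic energy 60.0 kcal/mol, with zero-point energy 56.3 kcal/mol: this reaction's correction comes to -3.7 kcal/mol. In the 43 reactions counted for this class the median correction is -3.3 kcal/mol, four in five from -3.5 kcal/mol to -2.5 kcal/mol. Among these reactions a correction of -3.3 kcal/mol brought the electronic barrier to the one with zero-point energy, within a margin of 0.8 kcal/mol, in at least four cases in five. Here: 56.7 kcal/mol with the median correction, 56.3 kcal/mol by the calculation: 0.4 kcal/mol apart, inside the margin.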